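Which bonds change in the step `C[C:1]1=[C:2](C)[C@H:6](c2cccnc2)[C:4]1=O>>C[C:1](/[C:2](C)=[CH:6]\c1cccnc1)=[C:4]=O`, and how large is its barrier? The reactant is a four-membered ring of C1, C2, C6 and C4. C1 and C2 each carry a methyl group and share the ring's double bond. C6 bears one hydrogen and a pyridyl group, joined through a ring carbon one atom away from the pyridine nitrogen, and is a stereocentre as drawn. C4 is the carbonyl carbon, bonded to C1 and C6. The step drawn here, read from left to right, is an electrocyclic ring opening of a cyclobutenone to a vinylketene. C4-C6 breaks, and the product is an open chain. C4-C1 rises to a double bond, and C4 now bears two double bonds, one to oxygen and one to C1: this is the ketene unit. C1-C2 drops to a single bond. C2-C6 rises to a double bond, with the methyl group on C2 and the hydrogen and pyridyl group on C6. As drawn, the pyridyl group and C1 lie cis across this new double bond, and the stereocentre at C6 is gone. The geometries come from B3LYP-D3(BJ)/def2-SVP; the barriers, electronic energies in the gas phase, count from the minimum at the reactant end of the path. At B3LYP/def2-SVP this step's barrier is 27.7 kcal/mol, at B3LYP-D3(BJ)/def2-SVP 26.6 kcal/mol: a move by -1.1 kcal/mol. The 96 steps of its class computed alike show -0.6 kcal/mol in the median for that change, eight of ten between -1.0 kcal/mol and -0.3 kcal/mol: this step lies under the lower end of that span. For a next step of this class computed alike, add the class's median to its barrier at B3LYP/def2-SVP and allow 0.4 kcal/mol either way for the barrier at B3LYP-D3(BJ)/def2-SVP: eight of ten or more of the counted steps lay inside. This step's own two misses: 1.1 kcal/mol with nothing added, 0.5 kcal/mol with the median added (27.1 kcal/mol against 26.6 kcal/mol); the second is outside the allowance. None of the 96 steps counted is this step.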